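Three bonds have to be made or broken in `C[S@+:3]([CH2-:4])[CH2:8][CH2:5]c1ccc(Cl)cc1>>C[S:3][CH3:4].Clc1ccc([CH:5]=[CH2:8])cc1`: H5-C4 forms, H5-C5 breaks and C8-S3 breaks. As drawn, from left to right, this step is an alpha',beta elimination of a free sulfonium ylide over five centres, the ylide carbon taking the beta hydrogen, giving an alkene and a sulfide. The reactant `[CH2-:4][S@@+:3](C)[CH2:8][CH2:5]c1ccc(Cl)cc1` is a neutral molecule with two opposite formal charges on neighbouring atoms: S3 carries the positive charge, and C4, a methylene carbon bonded to S3, carries the negative one. S3 is a stereocentre with three carbon substituents: a methyl group, C4 and C8. C8 is a methylene carbon that links S3 to C5, and C5 bears H5, a second hydrogen and a para-chlorophenyl ring. Along this chain, C8 is the alpha carbon and C5 the beta carbon, while C4 is the alpha' carbon. Two molecules result. In the sulfide `C[S:3][CH3:4]`, S3 is neutral and C4 is now a methyl carbon bearing the former H5. In the alkene `[CH2:8]=[CH:5]c1ccc(Cl)cc1`, C5-C8 rises to a double bond, with the para-chlorophenyl ring and one hydrogen on C5 and two hydrogens on the terminal carbon C8. The class here is one where one molecule passes through the saddle point; the barriers stand above the reactant at its lowest located minimum, and B3LYP-D3(BJ)/def2-SVP, gas phase, supplied energies, geometries and harmonic frequencies. Zero-point energy is what a molecule's vibrations keep at absolute zero; a barrier takes in its change from starting point to saddle point. A barrier of 6.7 kcal/mol with zero-point energy stands beside this step's electronic barrier of 8.6 kcal/mol: the correction is -1.9 kcal/mol. 62 steps of the class are counted: their median correction is -2.2 kcal/mol, and four of five run from -2.4 kcal/mol to -1.9 kcal/mol; this step's correction lies at the upper end of that range. The rule to carry over: electronic barrier less 2.2 kcal/mol gives the barrier with zero-point energy, within 0.3 kcal/mol for at least four in five counted steps. On this step the rule predicts 6.4 kcal/mol, the calculation finds 6.7 kcal/mol, 0.3 kcal/mol away, inside the margin. With the geometries unchanged, a better level, ωB97M-V/def2-TZVP, gives this step an electronic barrier of 16.9 kcal/mol.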